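`O=c1o[cH:9][cH:1][cH:8][cH:7]1.[CH:2]#[CH:4]>>O=C1O[C@H:9]2[CH:1]=[CH:8][C@@H:7]1[CH:2]=[CH:4]2`

`O=c1o[cH:9][cH:1][cH:8][cH:7]1.c1csc([C:4]#[CH:2])c1>>O=C1O[C@@H:9]2[CH:1]=[CH:8][C@H:7]1[CH:2]=[C:4]2c1cccs1`

Read from left to right, both reactions drawn here are of one class: each is a Diels-Alder reaction of a 2-pyrone with an alkyne.

Same in both: the pyrone, a six-membered ring of five carbons and one oxygen, with a carbonyl group on the ring carbon next to that oxygen. The reacting atoms are also shared by the hydrogen member and the 2-thienyl member. Going round the ring from the ring oxygen: C9, C1, C8, C7, then the carbonyl carbon. The diene ends are C9 and C7, and the partner's triple bond is C2-C4. C7-C2 and C9-C4 form, two new bonds, and no bond breaks as drawn. In the pyrone, C7-C8 and C1-C9 each drop to a single bond and C8-C1 rises to a double bond; C2-C4 ends as a double bond.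

The one change is the group on C4. The hydrogen member's alkyne is ethyne, with hydrogen on C4; the 2-thienyl member's alkyne has a 2-thienyl group there, a five-membered sulfur ring bound through the carbon next to sulfur. That group sits directly on an atom that gains a bond. C2 carries hydrogen in both. Each product is a bridged bicyclic lactone: C7 and C9 are the bridgeheads, linked by three two-atom bridges, namely the lactone carbon and oxygen, C8-C1, and C2-C4.

The energies at both levels rest on the geometries optimised at B3LYP-D3(BJ)/def2-SVP; for either member a barrier is the height above the separated molecules; gaps of 1.0 kcal/mol or less are left uncalled; the barriers are told in electronic energy, in the gas phase. The hydrogen member comes to a barrier of 23.0 kcal/mol at M06-2X/def2-TZVP, the 2-thienyl member to one of 24.4 kcal/mol; between the two lies a gap of 1.4 kcal/mol, the hydrogen member being the lower. The hydrogen member's barrier stands at 23.3 kcal/mol and the 2-thienyl member's at 24.1 kcal/mol at ωB97M-V/def2-TZVP, a gap of 0.8 kcal/mol: too close to call. With the change of level the hydrogen member's barrier moves by +0.3 kcal/mol and the 2-thienyl member's by -0.3 kcal/mol; the gap between the two, counted as the 2-thienyl member's barrier less the hydrogen member's, changes from +1.4 kcal/mol to +0.8 kcal/mol, by 0.6 kcal/mol. With 533 pairs of 315 reactions of this class counted, the sizes of the moves have these medians: 0.5 kcal/mol for a barrier, 0.3 kcal/mol for a gap; for eight of ten gaps the move is 0.6 kcal/mol or less; of the 319 pairs whose gap is called at M06-2X/def2-TZVP, the order is kept at ωB97M-V/def2-TZVP by 273, turned round by none and too close to call for 46; the count holds this pair too. With a further pair of the class in view, carry the gap over from M06-2X/def2-TZVP to ωB97M-V/def2-TZVP unchanged and allow 0.6 kcal/mol, which covers eight cases of ten; a single barrier moves further, though by less than twice as much: 0.5 kcal/mol in the median against 0.3 kcal/mol; these numbers leave aside how near either level comes to the truth. This pair's gap moves by 0.6 kcal/mol, within the 0.6 kcal/mol that eight of ten keep; the order of the two is called at M06-2X/def2-TZVP and too close to call at ωB97M-V/def2-TZVP.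

How often such an estimate holds was counted on some computed cases of the class; for further cases it may hold less often.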